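`C1COC(/[CH:5]=[CH:3]/[CH:7]=[CH:9]/COC[CH:1]=[CH2:4])O1`

A: Start with the atoms that react. C5 carries the cyclic acetal group. C9 carries a methylene that leads through the ether oxygen and a second methylene to C1, and C1 is double-bonded to the terminal methylene C4. The step is `C1COC(/[CH:5]=[CH:3]/[CH:7]=[CH:9]/COC[CH:1]=[CH2:4])O1>>C1COC([C@@H:5]2[CH2:4][C@@H:1]3COC[C@@H:9]3[CH:7]=[CH:3]2)O1`.

B: So the diene runs C5, C3, C7, C9, and the vinyl group C1=C4 is the partner. What changes?

A: C9-C1 forms and C5-C4 forms. C3-C7 rises to a double bond, while C9-C7, C3-C5 and C1-C4 each drop to a single bond. As drawn, the product has a six-membered carbon ring fused to a five-membered ring holding the ether oxygen.

A: The step drawn here, read from left to right, is an intramolecular Diels-Alder reaction.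

B: What would one expect from these structures alone?

A: The forecaster reasoned that the acetal group would withdraw only mildly and that the terminal alkene would be unactivated. It expected the intrinsic cost of the cycloaddition to set the barrier. The tether should help somewhat and should also cost something in closing the short ring.

B: And the two new bonds?

A: The forecaster argued that the short linker would enforce C9-C1, so that C9-C1 should run ahead of C5-C4. It judged that the group on C5 would hold C5-C4 back. The forecaster expected a central transition state with both bonds still long. It pictured a single stage with no intermediate.

B: Then to the calculation. On what terms are its energies given?

A: Barriers are counted from the minimum at the reactant end of the path; unless something else is named they are given in electronic energy, in the gas phase, at B3LYP-D3(BJ)/def2-SVP. Also, by bond order is meant the Wiberg bond order in the IAO basis.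

B: Where does the transition state lie?

A: The transition state lies at 43% of the stretch of the path in which the bonds change. The blind forecast that the transition state would be central does not hold: judged by how far the bond changes have come, the transition state is early.

B: What do C9-C1 and C5-C4 look like at that saddle point?

A: At 43% of the stretch of the path in which the bonds change the electronic energy at B3LYP-D3(BJ)/def2-SVP in the gas phase is 15.7 kcal/mol above the minimum at the reactant end of the path, with C9-C1 at 2.29 Å (bond order 0.31), C5-C4 at 2.22 Å (0.37).

B: How high is the climb?

A: In the calculation, the climb comes out as a barrier in electronic energy above the minimum at the reactant end of the path at B3LYP-D3(BJ)/def2-SVP in the gas phase that comes to 15.7 kcal/mol. Beside it stands a barrier in electronic energy above the minimum at the reactant end of the path at ωB97M-V/def2-TZVP//B3LYP-D3(BJ)/def2-SVP in the gas phase that comes to 20.6 kcal/mol. On the height, the blind forecast of 26.0 kcal/mol for the barrier in electronic energy above the minimum at the reactant end of the path at B3LYP-D3(BJ)/def2-SVP in the gas phase lies 10.3 kcal/mol over the calculated value.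

B: Do C9-C1 and C5-C4 change together or one after the other?

A: Along the path, C9-C1 is half changed at 55% of the stretch of the path in which the bonds change, and C5-C4 is half changed at 52% of that stretch. The blind forecast that C9-C1 would change before C5-C4 along the path has the numbers leaning against it: both here and at the saddle point they put C5-C4 ahead, though not by enough on every measure for a firm call.

B: How many stages does the path have?

A: The forecast that the path would run in one stage holds: the path has a single stage.

B: What do C9-C1 and C5-C4 look like at the close of that stretch?

A: At 100% of the stretch of the path in which the bonds change the electronic energy at B3LYP-D3(BJ)/def2-SVP in the gas phase is 28.8 kcal/mol below the minimum at the reactant end of the path, with C9-C1 at 1.69 Å (bond order 0.92), C5-C4 at 1.62 Å (0.95). At 100% of that stretch the path is not yet at its end: the energy there lies 12.6 kcal/mol above the minimum at the product end of the path. The step has a reaction energy in electronic energy between the minima at the two ends of the path at B3LYP-D3(BJ)/def2-SVP in the gas phase that comes to -41.4 kcal/mol.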